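The forecaster saw the structures, the bonds that change, the level, the medium and what was asked. It saw no number of the calculation. I start where it started, with the drawing. The reaction as drawn is `C[S:3]Cc1ccccc1Cl.C#C[CH2:8][Br:4]>>C#C[CH2:8][S@+:3](C)Cc1ccccc1Cl.[Br-:4]`. The step drawn here, read from left to right, is a bimolecular alkylation of a sulfide by an alkyl halide to a sulfonium salt. Partner A is `C[S:3]Cc1ccccc1Cl`, which bears S3, and partner B is `C#C[CH2:8][Br:4]`, which bears Br4 and C8.

I read the structures before anything else. S3 carries a methyl group and a methylene joined to a benzene ring. That ring has a chlorine on the carbon next to the one bearing the methylene. C8 sits between Br4 and a carbon of the triple bond. S3-C8 forms. C8-Br4 breaks. Two neutral molecules enter, and a sulfonium cation and a bromide anion leave.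

Now the forecaster's reasoning, step by step. The forecaster expected S3 to attack C8 from the side opposite Br4. It reasoned that the triple bond beside C8 could accept electron density at the saddle point. It thought that bromide would be a good leaving group. It judged that the chlorine would have only a small effect on S3 from its remote position. It reasoned that the polar medium would stabilise the transition state moderately. The forecaster inferred a value for the barrier from these points. The forecaster expected S3-C8 to stay stretched past a normal single bond at the saddle point since sulfur is large. It expected C8-Br4 to be stretched past its normal length. The forecaster concluded that charge separation would be incomplete at the saddle point and that the transition state would be central.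

I turn to the calculation and take one question at a time. The path runs in one stage. Its saddle point has a single imaginary frequency of 326i cm-1. What moves in that mode? S3-C8 makes up 53% of the stretching of the two forming and breaking bonds in the imaginary mode, and C8-Br4 makes up 47% of the stretching of the two forming and breaking bonds in the imaginary mode. The optimised structure has an angle S3-C8-Br4 of 164° at the transition state.

Now the distances, the forming bond to begin with. The saddle point shows S3-C8 measuring 2.55 Å at the transition state. The forecast of 2.45 Å for S3-C8 came out 0.10 Å too short, which counts as a hit. The destination of this bond is S3-C8 measuring 1.85 Å at the product end of the path. I go to the bond that breaks. It starts from C8-Br4 measuring 2.00 Å at the reactant end of the path. At the saddle point I read C8-Br4 measuring 2.59 Å at the transition state. The forecast of 2.45 Å for C8-Br4 came out 0.14 Å too short, which counts as a hit.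

Distances alone leave me short of the electrons, so I need a second measure. By bond order is meant the Wiberg bond order in the IAO basis, by charge the IAO charge, at B3LYP-D3(BJ)/ma-def2-SVP (with p functions on hydrogen). The saddle point carries S3-C8 with a bond order of 0.34 at the transition state and C8-Br4 with a bond order of 0.40. How far has each bond come? S3-C8 has covered 36% of the way to its product bond order. C8-Br4 has covered 58% of the way to its product bond order. On average the two forming and breaking bonds stand at 47% of their change in bond order. The blind forecast that the transition state would be central holds: the saddle point is central.

Where does the charge go? On the sulfur I set 0.05 e on S3 at the reactant end of the path beside 0.29 e on S3 at the transition state. On the bromine I set -0.11 e on Br4 at the reactant end of the path beside -0.62 e on Br4 at the transition state. Then I count by molecule. Partner A has given up 0.34 e of charge at the transition state, and partner B has taken up 0.34 e of charge at the transition state. Which pair of orbitals lies closer? Here the gap from the HOMO of partner B to the LUMO of partner A at B3LYP-D3(BJ)/ma-def2-SVP (with p functions on hydrogen), 6.9 eV, is larger than the gap from the HOMO of partner A to the LUMO of partner B at B3LYP-D3(BJ)/ma-def2-SVP (with p functions on hydrogen), 4.9 eV.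

That leaves the energies, and I need their convention now. The level is ωB97M-V/def2-TZVP//B3LYP-D3(BJ)/ma-def2-SVP (with p functions on hydrogen) in a conductor-like polarizable continuum model of acetonitrile and the energies are given in electronic energy, unless something else is named; a barrier is counted from the separated molecules; the geometries were optimised in that medium too. What does the climb cost, and who pays? The 0.2 kcal/mol of electronic energy to distort partner A, the 19.5 kcal/mol of electronic energy to distort partner B and the electronic interaction energy of -12.2 kcal/mol between them add up to the barrier of 7.5 kcal/mol in electronic energy above the separated molecules at B3LYP-D3(BJ)/ma-def2-SVP (with p functions on hydrogen) in a conductor-like polarizable continuum model of acetonitrile. Across the whole step the calculation has a reaction energy in electronic energy between the separate, relaxed molecules of the two sides at ωB97M-V/def2-TZVP//B3LYP-D3(BJ)/ma-def2-SVP (with p functions on hydrogen) in a conductor-like polarizable continuum model of acetonitrile that comes to -4.8 kcal/mol. Last comes the barrier itself. The step has to pass a barrier in electronic energy above the separated molecules at ωB97M-V/def2-TZVP//B3LYP-D3(BJ)/ma-def2-SVP (with p functions on hydrogen) in a conductor-like polarizable continuum model of acetonitrile that comes to 17.0 kcal/mol. The blind forecast of 22.0 kcal/mol for the barrier in electronic energy above the separated molecules at ωB97M-V/def2-TZVP//B3LYP-D3(BJ)/ma-def2-SVP (with p functions on hydrogen) in a conductor-like polarizable continuum model of acetonitrile came out 5.0 kcal/mol too high.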